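The reactant `C=[CH:4][C@H:7](C)[C:6]([NH2:1])=O` carries, on the stereocentre C7, a methyl group, a vinyl group that begins at C4, and the carbonyl carbon C6 of a primary amide. C6 in turn holds the amide nitrogen N1. The chain N1, C6, C7, C4 is thus unbroken in the drawn structure, and C4 and N1 are its two ends.

Which bonds must change to reach `C[CH:7]=[C:6]=O` and `C=[CH:4][NH2:1]`? The amino group ends up on the vinyl carbon, so N1-C4 forms. The vinyl group leaves the stereocentre, so C7-C4 breaks. The nitrogen leaves the carbonyl carbon, so C6-N1 breaks. What remains of the amide is a ketene, in which C7-C6 rises to a double bond. With labels the step reads `C=[CH:4][C@H:7](C)[C:6](=O)[NH2:1]>>C[CH:7]=[C:6]=O.C=[CH:4][NH2:1]`.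

What shape does the saddle point take? There the reacting atoms N1, C4, C7 and C6 form a ring of four atoms. The saddle point and the minima on both sides of it were optimised at B3LYP-D3(BJ)/def2-SVP; every other level named below is a single point on those geometries.

How high is the barrier, and from where is it counted? Throughout, barriers are counted from the minimum at the reactant end of the path; unless something else is named they are given in electronic energy, in the gas phase, at B3LYP-D3(BJ)/def2-SVP. For the exchange of the two groups the calculation finds a 94.3 kcal/mol barrier in electronic energy above the minimum at the reactant end of the path at B3LYP-D3(BJ)/def2-SVP in the gas phase. The two fragments lie at a reaction energy of 35.8 kcal/mol in electronic energy between the minima at the two ends of the path at B3LYP-D3(BJ)/def2-SVP in the gas phase.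

What does the level without the dispersion term give on the same structures? The answer is a 94.2 kcal/mol barrier in electronic energy above the minimum at the reactant end of the path at B3LYP/def2-SVP//B3LYP-D3(BJ)/def2-SVP in the gas phase, and going from B3LYP-D3(BJ)/def2-SVP to B3LYP/def2-SVP//B3LYP-D3(BJ)/def2-SVP, in electronic energy in the gas phase, moves the barrier, counted from the minimum at the reactant end of the path, by 0.1 kcal/mol, which counts as about the same. The step then comes with a reaction energy of 33.7 kcal/mol in electronic energy between the minima at the two ends of the path at B3LYP/def2-SVP//B3LYP-D3(BJ)/def2-SVP in the gas phase.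

What does the third level give? Here the computed value is a 96.0 kcal/mol barrier in electronic energy above the minimum at the reactant end of the path at ωB97M-V/def2-TZVP//B3LYP-D3(BJ)/def2-SVP in the gas phase, beside a reaction energy of 36.5 kcal/mol in electronic energy between the minima at the two ends of the path at ωB97M-V/def2-TZVP//B3LYP-D3(BJ)/def2-SVP in the gas phase. Set against the geometry's own level, going from B3LYP-D3(BJ)/def2-SVP to ωB97M-V/def2-TZVP//B3LYP-D3(BJ)/def2-SVP, in electronic energy in the gas phase, raises the barrier, counted from the minimum at the reactant end of the path, by 1.7 kcal/mol.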